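What can be read off before any energy is known? The reaction as drawn is `CC(C)(C)[S:1][O:2][CH2:8][C:6]#[C:9]C1CC1>>CC(C)(C)[S@:1](=[O:2])[C:9](C1CC1)=[C:6]=[CH2:8]`. In this cyclopropyl member S1 carries a carbon with three methyl groups, O2 stands between S1 and the methylene carbon C8, C8 is joined to C6, and C6 is triply bonded to C9, which bears the cyclopropyl ring. The product shows what has to change: C9-S1 forms, C8-O2 breaks, O2-S1 rises to a double bond and C6-C8 rises to a double bond, which leaves C6 double-bonded to C9 as well. Every member of the series makes and breaks these same bonds, and in every member the reacting atoms S1, O2, C8, C6 and C9 form a ring of five atoms at the transition state.

What differs, then? Only the group on C9, the carbon that takes up the new bond to S1. Nothing at S1, O2, C8 or C6 changes from member to member as drawn. Two groups hold only carbon and hydrogen: cyclopropyl and ethyl. Two carry a carbon-nitrogen triple bond: the cyano group, whose carbon is bonded to C9, and the cyanomethyl group, where a methylene stands in between. Two bear oxygen: methoxymethyl has one oxygen on the carbon bonded to C9, and 1,3-dioxolan-2-yl has two ring oxygens on that carbon. A further pair bears fluorine on that carbon: difluoromethyl has two fluorines, and trifluoromethyl, in `CC(C)(C)SOCC#CC(F)(F)F`, has three.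

A drawing leaves one thing open: does the change of group reach C9 itself? The quantity to ask for, before any bond moves, is the charge on that atom. By bond order is meant the Wiberg bond order in the IAO basis, by charge the IAO charge, at B3LYP-D3(BJ)/def2-SVP. The calculation assigns a charge of -0.04 e on C9 at the reactant end of the path for the cyclopropyl member, a charge of -0.08 e on C9 at the reactant end of the path for the cyano member and a charge of -0.04 e on C9 at the reactant end of the path for the cyanomethyl member. Next stand a charge of -0.06 e on C9 at the reactant end of the path for the methoxymethyl member, a charge of -0.09 e on C9 at the reactant end of the path for the difluoromethyl member and a charge of -0.08 e on C9 at the reactant end of the path for the 1,3-dioxolan-2-yl member. The remaining pair carries a charge of -0.04 e on C9 at the reactant end of the path for the ethyl member and a charge of -0.11 e on C9 at the reactant end of the path for the trifluoromethyl member.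

A charge is no energy. Before any barrier can be set beside these values, the energies need a definition. Unless the sentence names something else, read every energy as electronic energy at ωB97M-V/def2-TZVP on geometries from B3LYP-D3(BJ)/def2-SVP in the gas phase and every barrier as measured from the reactant at its lowest located minimum. Do the barriers and these charges move together at all? In the calculation, across the series the barrier in electronic energy above the reactant at its lowest located minimum at ωB97M-V/def2-TZVP//B3LYP-D3(BJ)/def2-SVP in the gas phase goes up as the charge on C9 at the reactant end of the path goes up. In numbers, a line through the 8 members gives the barrier in electronic energy above the reactant at its lowest located minimum at ωB97M-V/def2-TZVP//B3LYP-D3(BJ)/def2-SVP in the gas phase a slope of 124.8 kcal/mol per e against the charge on C9 at the reactant end of the path, with r squared 0.74 and a scatter of 1.8 kcal/mol.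

Describing eight points is one thing, and placing a point is another. Can a line drawn through seven members place the eighth? The member to hold out is the trifluoromethyl one. As a test, a line against the charge on C9 at the reactant end of the path that was fitted without the trifluoromethyl member puts the barrier in electronic energy above the reactant at its lowest located minimum at ωB97M-V/def2-TZVP//B3LYP-D3(BJ)/def2-SVP in the gas phase of that member at 13.1 kcal/mol, which came out 0.1 kcal/mol too low.

What, then, are the barriers themselves? According to the calculation, the lowest barriers in electronic energy above the reactant at its lowest located minimum at ωB97M-V/def2-TZVP//B3LYP-D3(BJ)/def2-SVP in the gas phase in the series are about the same: 13.1 kcal/mol for the difluoromethyl member and 13.3 kcal/mol for the trifluoromethyl member. In addition, the highest barriers in electronic energy above the reactant at its lowest located minimum at ωB97M-V/def2-TZVP//B3LYP-D3(BJ)/def2-SVP in the gas phase in the series are about the same: 23.2 kcal/mol for the ethyl member and 22.6 kcal/mol for the cyclopropyl member. These barriers span a range of 10.1 kcal/mol between the lowest and the highest value of the barrier in electronic energy above the reactant at its lowest located minimum at ωB97M-V/def2-TZVP//B3LYP-D3(BJ)/def2-SVP in the gas phase in the series. What of the four members still open? The barrier in electronic energy above the reactant at its lowest located minimum at ωB97M-V/def2-TZVP//B3LYP-D3(BJ)/def2-SVP in the gas phase for the cyano member, 19.3 kcal/mol, and that for the cyanomethyl member, 18.6 kcal/mol, are about the same. Beside those, the calculation places an 18.8 kcal/mol barrier in electronic energy above the reactant at its lowest located minimum at ωB97M-V/def2-TZVP//B3LYP-D3(BJ)/def2-SVP in the gas phase for the methoxymethyl member and a 17.6 kcal/mol barrier in electronic energy above the reactant at its lowest located minimum at ωB97M-V/def2-TZVP//B3LYP-D3(BJ)/def2-SVP in the gas phase for the 1,3-dioxolan-2-yl member.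

Which other quantity moves from member to member? Take one at a time, starting with the energy of the whole step. In rising order of the reaction energy in electronic energy between the reactant and the product, each at its lowest located minimum at ωB97M-V/def2-TZVP//B3LYP-D3(BJ)/def2-SVP in the gas phase: the difluoromethyl member, -7.0 kcal/mol, and the cyanomethyl member, -6.6 kcal/mol, and the trifluoromethyl member, -6.6 kcal/mol, about the same; the 1,3-dioxolan-2-yl member, -5.3 kcal/mol, and the methoxymethyl member, -5.1 kcal/mol, about the same; the cyclopropyl member, -3.8 kcal/mol, and the cyano member, -3.7 kcal/mol, and the ethyl member, -3.5 kcal/mol, about the same. Does the reaction energy go along with the barrier here?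

Among the eight members, in every pair that differs in both, the lower barrier in electronic energy above the reactant at its lowest located minimum at ωB97M-V/def2-TZVP//B3LYP-D3(BJ)/def2-SVP in the gas phase goes with the lower reaction energy between the reactant and the product, each at its lowest located minimum; in five further pairs the barrier differs though the reaction energy does not.

How long is the new bond at the transition state? In rising order of the length of C9-S1 at the transition state: the trifluoromethyl member, 1.99 Å, and the difluoromethyl member, 2.00 Å, about the same; the 1,3-dioxolan-2-yl member, 2.10 Å, and the cyanomethyl member, 2.13 Å, about the same; the methoxymethyl member, 2.23 Å, and the cyano member, 2.26 Å, about the same; the cyclopropyl member, 2.34 Å, and the ethyl member, 2.34 Å, about the same. Does this distance go along with the barrier?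

Among the eight members, in every pair that differs in both, the lower barrier in electronic energy above the reactant at its lowest located minimum at ωB97M-V/def2-TZVP//B3LYP-D3(BJ)/def2-SVP in the gas phase goes with the shorter C9-S1 distance at the transition state.

How far have the bonds changed at that point, counted as a share of their whole change? In rising order of the mean share of their change in bond order that the forming and breaking bonds have made at the transition state: the cyclopropyl member, 51%, and the cyano member, 52%, and the ethyl member, 52%, and the methoxymethyl member, 52%, and the cyanomethyl member, 55%, and the 1,3-dioxolan-2-yl member, 56%, about the same; the trifluoromethyl member, 62%, and the difluoromethyl member, 63%, about the same. For two members the calculation adds a word on position: the transition state of the difluoromethyl member is late, and the transition state of the trifluoromethyl member is late. How evenly do the two bonds change? In rising order of the synchronicity at the transition state: the trifluoromethyl member, 0.66, and the difluoromethyl member, 0.69, about the same; the 1,3-dioxolan-2-yl member, 0.78, and the cyanomethyl member, 0.79, about the same; the ethyl member, 0.91, and the methoxymethyl member, 0.91, and the cyano member, 0.92, and the cyclopropyl member, 0.93, about the same. Which bond has come further in the two members with fluorine? C9-S1 is further along than C8-O2 at the transition state of the difluoromethyl member, and at the transition state of the trifluoromethyl member, C8-O2 is less advanced than C9-S1.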